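A: In `Cc1ccc([C:6](=[O:9])/[CH:2]=[CH:1]\[O:3][SiH3:5])cc1` the silyl group sits on O3, and O3 is bonded to C1. C1 is double-bonded to C2, and C2 is joined to C6. C6 bears the aryl ring with its methyl group and the carbonyl oxygen O9.

B: And on the other side of the arrow?

A: In `Cc1ccc(/[C:6]([O:9][SiH3:5])=[CH:2]/[CH:1]=[O:3])cc1` the silyl group sits on O9, and O3 is the carbonyl oxygen on C1. So O9-Si5 forms and O3-Si5 breaks. C6-C2 and C1-O3 each rise to a double bond, while O9-C6 and C2-C1 each drop to a single bond. As drawn, from left to right, this step is a 1,5-shift of a silyl group between the two oxygens of a silyl enol ether of a 1,3-dicarbonyl compound.

B: What would one expect from the structures alone?

A: The forecaster reasoned that the cis double bond would bring O3 and O9 within reach of silicon. The forecaster pictured silicon bound to both oxygens at once in a bridged transition state. That should mean one stage, with one transition state and no intermediate.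

B: And the two silicon bonds?

A: The forecaster reasoned that silicon would accept a fifth ligand readily, so O9-Si5 should change before O3-Si5.

B: What about the position of the transition state and the height of the barrier?

A: The forecaster judged the two sides close in energy, so the transition state should sit roughly midway. The forecaster guessed a figure for the barrier from that same picture of bridged silicon.

B: Then let us follow the path. How are its quantities counted?

A: Barriers are counted from the minimum at the reactant end of the path; unless something else is named they are given in electronic energy, in the gas phase, at B3LYP-D3(BJ)/def2-SVP. Also, by bond order is meant the Wiberg bond order in the IAO basis, by charge the IAO charge.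

B: Where do O9-Si5 and O3-Si5 stand along the way?

A: In the calculation, at 50% of the stretch of the path in which the bonds change the electronic energy at B3LYP-D3(BJ)/def2-SVP in the gas phase is 4.6 kcal/mol above the minimum at the reactant end of the path, with O9-Si5 at 1.94 Å (bond order 0.42), O3-Si5 at 1.86 Å (0.53).

B: Where does the transition state lie?

A: The transition state lies at 58% of the stretch of the path in which the bonds change. The blind forecast that the transition state would be central holds: the two forming and breaking bonds have made 50% of their change in bond order at the transition state, on average: by that measure (under 40% early, over 60% late) it is central; where it lies on the way, in per cent of the stretch, is another measure.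

B: How high is the top of the path?

A: The calculation gives a barrier in electronic energy above the minimum at the reactant end of the path at ωB97M-V/def2-TZVP//B3LYP-D3(BJ)/def2-SVP in the gas phase that comes to 5.5 kcal/mol. The path itself has a barrier in electronic energy above the minimum at the reactant end of the path at B3LYP-D3(BJ)/def2-SVP in the gas phase that comes to 5.2 kcal/mol. The blind forecast of 14.0 kcal/mol for the barrier in electronic energy above the minimum at the reactant end of the path at B3LYP-D3(BJ)/def2-SVP in the gas phase lies 8.8 kcal/mol over the calculated value.

B: Do O9-Si5 and O3-Si5 change together or one after the other?

A: The blind forecast that O9-Si5 would change before O3-Si5 along the path stays open: the calculation does not settle it.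

B: How many stages does the path have?

A: The forecast that the path would run in one stage holds: the path has a single stage.

B: Where do O9-Si5 and O3-Si5 stand past the transition state?

A: At 99% of the stretch of the path in which the bonds change the electronic energy at B3LYP-D3(BJ)/def2-SVP in the gas phase is 1.0 kcal/mol above the minimum at the reactant end of the path, with O9-Si5 at 1.74 Å (bond order 0.67), O3-Si5 at 2.30 Å (0.19). The step carries a 0.9 kcal/mol reaction energy in electronic energy between the minima at the two ends of the path at B3LYP-D3(BJ)/def2-SVP in the gas phase.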